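I start with the drawing, `c1coc([C:7]([CH2:1][CH2:4][CH:5]=[CH2:6])=[CH2:2])c1`. C7 carries a furyl ring. C7 is doubly bonded to the methylene C2 and singly bonded to the methylene C1. C1 is joined to C4, and C4 to C5, which bears a terminal methylene, C6. That is a hexadiene chain with one ring substituent on an inner carbon.

Now the change. C6-C2 forms. C4-C1 breaks. C5-C4 rises to a double bond and C1-C7 rises to a double bond. C6-C5 drops to a single bond and C7-C2 drops to a single bond. The reacting atoms make a ring of six at the saddle point, in the boat shape. I write out the product, `C=CCCC(=C)c1ccco1`, and see the same molecule again.

What would one expect? The forecaster reasoned that identical molecules on both sides should leave no energy difference. The forecaster argued that the furyl group on C7 should stabilise the saddle point relative to the unsubstituted diene. It reasoned that the boat shape should cost something over the chair, and it expected that cost to be added back onto the barrier.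

I need a convention now: unless something else is named, an energy here is an electronic energy at ωB97M-V/def2-TZVP on geometries from B3LYP-D3(BJ)/def2-SVP in the gas phase, and a barrier is counted from the reactant at its lowest located minimum. On the balance between the two sides, the blind forecast of 0.0 kcal/mol for the reaction energy in electronic energy between the separate, relaxed molecules of the two sides at ωB97M-V/def2-TZVP//B3LYP-D3(BJ)/def2-SVP in the gas phase is exactly the calculated value and counts as a hit. For the climb itself the calculation finds a 44.4 kcal/mol barrier in electronic energy above the reactant at its lowest located minimum at ωB97M-V/def2-TZVP//B3LYP-D3(BJ)/def2-SVP in the gas phase. The blind forecast of 38.0 kcal/mol for the barrier in electronic energy above the reactant at its lowest located minimum at ωB97M-V/def2-TZVP//B3LYP-D3(BJ)/def2-SVP in the gas phase lies 6.4 kcal/mol under the calculated value.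

Next, the kind of energy. Zero-point energy is the vibrational energy that a molecule keeps even in its lowest vibrational state. With it included I get a 43.2 kcal/mol barrier in electronic energy with zero-point energy above the reactant at its lowest located minimum at ωB97M-V/def2-TZVP//B3LYP-D3(BJ)/def2-SVP in the gas phase. The enthalpy step comes next, with a 42.6 kcal/mol barrier in enthalpy above the reactant at its lowest located minimum at ωB97M-V/def2-TZVP//B3LYP-D3(BJ)/def2-SVP in the gas phase. Then the free energy: a 44.4 kcal/mol barrier in free energy (harmonic, 1 atm) above the reactant at its lowest located minimum at ωB97M-V/def2-TZVP//B3LYP-D3(BJ)/def2-SVP in the gas phase. Treating the low modes differently yields a 44.2 kcal/mol barrier in free energy (low modes after Grimme, 1 atm) above the reactant at its lowest located minimum at ωB97M-V/def2-TZVP//B3LYP-D3(BJ)/def2-SVP in the gas phase. Changing the standard state leaves me with a 44.4 kcal/mol barrier in free energy (harmonic, 1 M) above the reactant at its lowest located minimum at ωB97M-V/def2-TZVP//B3LYP-D3(BJ)/def2-SVP in the gas phase.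

Now other levels on the same geometries: keeping the structures of the saddle point and of the minima on both sides as B3LYP-D3(BJ)/def2-SVP gave them, the barrier in electronic energy above the reactant at its lowest located minimum in the gas phase is 38.2 kcal/mol at B3LYP-D3(BJ)/def2-SVP, 41.9 kcal/mol at M06-2X/6-311+G(d,p), 42.6 kcal/mol at M06-2X/def2-TZVP, 40.2 kcal/mol at PBE0-D3(BJ)/def2-SVP and 44.4 kcal/mol at ωB97M-V/def2-TZVP. One shift I note explicitly: set against B3LYP-D3(BJ)/def2-SVP, PBE0-D3(BJ)/def2-SVP//B3LYP-D3(BJ)/def2-SVP raises the barrier, counted from the reactant at its lowest located minimum, by 2.0 kcal/mol, both in electronic energy in the gas phase.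

Solvent comes at the end. For toluene, going from the gas phase to the SMD (solvation model based on density) continuum model of toluene at B3LYP-D3(BJ)/def2-SVP, in electronic energy, moves the barrier, counted from the reactant at its lowest located minimum, by 0.1 kcal/mol, which counts as about the same. For acetonitrile, going from the gas phase to the SMD (solvation model based on density) continuum model of acetonitrile at B3LYP-D3(BJ)/def2-SVP, in electronic energy, moves the barrier, counted from the reactant at its lowest located minimum, by 0.4 kcal/mol, which counts as about the same.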